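The methyl member: `C[C:9]#[N+:6][S-:7].C/[N:5]=[CH:4]/CC(F)F>>C[C:9]1=[N:6][S:7][C@@H:4](CC(F)F)[N:5]1C`

The cyanomethyl member: `N#CC[C:9]#[N+:6][S-:7].C/[N:5]=[CH:4]/CC(F)F>>C[N:5]1[C:9](CC#N)=[N:6][S:7][C@H:4]1CC(F)F`

One class holds both reactions shown: taken from left to right as drawn, either one is a 1,3-dipolar cycloaddition of a nitrile sulfide to an imine.

Same in both: the imine on the left, with a methyl group on N5 and a difluoroethyl group on C4, and the ring atoms on the right. Left-hand side of each reaction: two separate molecules, that imine and a nitrile sulfide, a chain of C9, N6 and S7 with a formal plus on N6 and a formal minus on S7. Right-hand side of each: one molecule, a five-membered ring of C9, N6, S7, C4 and N5, with no formal charges. New on the right: the bonds C9-N5 and S7-C4. Gone from the left: the triple bond C9-N6, now a double bond, and the double bond N5-C4, now a single bond. On the right, C4 is a ring carbon drawn as a stereocentre, and S7 links N6 to C4.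

The one changed group is the methyl of the methyl member, which is the cyanomethyl of the cyanomethyl member. It stands directly on C9 on both sides, on an atom whose bonds change: on the left on the nitrile carbon, on the right on the ring carbon between N5 and N6. In the cyanomethyl member a methylene carbon makes the link to C9, and the cyano group sits on that methylene, one atom removed from C9.

A difference of 1.0 kcal/mol or less is too close to call; above that, the lower reaction energy is the more negative or less positive one; in the solvent model no structure is relaxed again: reactants and products stand as optimised in the gas phase; for both members the reaction energy is taken between the separate, relaxed molecules of the two sides, right-hand side less left-hand side; neither the kind of energy nor the level changes: each number is an electronic reaction energy at B3LYP-D3(BJ)/def2-SVP.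

Taken in the gas phase, the reaction energy is -44.1 kcal/mol in the methyl member's case and -50.9 kcal/mol in the cyanomethyl member's; the cyanomethyl member's reaction energy is the lower of the two, by 6.8 kcal/mol.

In a conductor-like polarizable continuum model of toluene the reaction energy of the methyl member is -42.3 kcal/mol and that of the cyanomethyl member -49.0 kcal/mol; the cyanomethyl member's reaction energy is the lower of the two, by 6.7 kcal/mol.

Subtracting the methyl member's reaction energy from the cyanomethyl member's gives the energy of a formal exchange: the cyanomethyl member's reaction forwards, the methyl member's backwards.

As the medium changes, the methyl member's reaction energy shifts by +1.8 kcal/mol, the cyanomethyl member's by +1.9 kcal/mol; the difference between the two changes by 0.1 kcal/mol, from -6.8 kcal/mol to -6.7 kcal/mol.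

In this class, where 71 pairs of 58 reactions are counted, the median shift of a reaction energy is 1.3 kcal/mol in size, the median change of a difference 0.9 kcal/mol; eight in ten differences change by 1.2 kcal/mol or less; 54 pairs can be ranked in the gas phase, and in the conductor-like model of toluene the ranking is unchanged in 52, reversed in 1 and lost, as too close, in 1; this pair was itself counted for the class.

If a further pair from the class is to be judged, take the difference as it stands in the gas phase and use that value in the conductor-like model of toluene: eight pairs out of ten stay within 1.2 kcal/mol; the ranking is kept in 52 of 54 ranked pairs; for a single reaction energy the median shift is 1.3 kcal/mol: above a difference's 0.9 kcal/mol, yet under twice that; the accuracy of the continuum model is not what these counts test.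

Held against that rule, this pair's difference changes by 0.1 kcal/mol, within the rule's 1.2 kcal/mol; the ranking is the same both times: the cyanomethyl member lies lower in the gas phase and in the conductor-like model of toluene.

How often such an estimate holds was counted on some computed cases of the class; for further cases it may hold less often.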